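In `CS/[CH:5]=[CH:7]/[C:8](C)=[CH2:6]` a methylthio group sits on C5, a methyl group sits on C8, and C6 is a methylene end. In `C[C:4]#[C:1]C#N` a cyano group sits on C1 and a methyl group on C4. The right-hand side is `CS[C@H:5]1[CH:7]=[C:8](C)[CH2:6][C:4](C)=[C:1]1C#N`.

As drawn, from left to right, this step is a Diels-Alder reaction with an alkyne as the dienophile.

Which bonds change? C6-C4 and C5-C1 form. C8-C7 rises to a double bond, while C6-C8 and C7-C5 each drop to a single bond and C4-C1 drops from a triple to a double bond. At the saddle point the reacting atoms form a ring of six atoms.

The saddle point and the minima on both sides were optimised at B3LYP-D3(BJ)/def2-SVP, and every other level here is a single point on those geometries. How high is the saddle point at the level that found it, and what do the single points give? The setting, unless another is named: electronic energy, B3LYP-D3(BJ)/def2-SVP, the gas phase, with a barrier measured from the separated molecules.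

The two molecules face a barrier that comes to 12.2 kcal/mol above the separated molecules, in electronic energy at B3LYP-D3(BJ)/def2-SVP in the gas phase.

What do the single points give for the same saddle point? The first leaves the two molecules with a barrier that comes to 22.8 kcal/mol above the separated molecules, in electronic energy at B3LYP/def2-SVP//B3LYP-D3(BJ)/def2-SVP in the gas phase. The next one brings a barrier that comes to 18.5 kcal/mol above the separated molecules, in electronic energy at M06-2X/6-311+G(d,p)//B3LYP-D3(BJ)/def2-SVP in the gas phase. Its neighbour in the same functional family brings a barrier that comes to 20.1 kcal/mol above the separated molecules, in electronic energy at M06-2X/def2-TZVP//B3LYP-D3(BJ)/def2-SVP in the gas phase. Another family opens with a barrier that comes to 17.7 kcal/mol above the separated molecules, in electronic energy at ωB97X-D/def2-SVP//B3LYP-D3(BJ)/def2-SVP in the gas phase. It closes with a barrier that comes to 20.8 kcal/mol above the separated molecules, in electronic energy at ωB97X-D/def2-TZVP//B3LYP-D3(BJ)/def2-SVP in the gas phase.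

What separates the two sides of the step? The geometry's own level assigns a -64.2 kcal/mol reaction energy between the separate, relaxed molecules of the two sides, in electronic energy at B3LYP-D3(BJ)/def2-SVP in the gas phase. The first single point assigns a -52.7 kcal/mol reaction energy between the separate, relaxed molecules of the two sides, in electronic energy at B3LYP/def2-SVP//B3LYP-D3(BJ)/def2-SVP in the gas phase. Next stand a -63.5 kcal/mol reaction energy between the separate, relaxed molecules of the two sides, in electronic energy at M06-2X/6-311+G(d,p)//B3LYP-D3(BJ)/def2-SVP in the gas phase and a -60.6 kcal/mol reaction energy between the separate, relaxed molecules of the two sides, in electronic energy at M06-2X/def2-TZVP//B3LYP-D3(BJ)/def2-SVP in the gas phase. The remaining pair consists of a -70.8 kcal/mol reaction energy between the separate, relaxed molecules of the two sides, in electronic energy at ωB97X-D/def2-SVP//B3LYP-D3(BJ)/def2-SVP in the gas phase and a -63.5 kcal/mol reaction energy between the separate, relaxed molecules of the two sides, in electronic energy at ωB97X-D/def2-TZVP//B3LYP-D3(BJ)/def2-SVP in the gas phase.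

How far does each barrier lie from the one at the geometry's own level? Take the dispersion term: at B3LYP-D3(BJ)/def2-SVP, in electronic energy, the D3(BJ) dispersion term lowers the barrier, counted from the separated molecules, by 10.6 kcal/mol. Four further levels remain. For the first, from B3LYP-D3(BJ)/def2-SVP to M06-2X/6-311+G(d,p)//B3LYP-D3(BJ)/def2-SVP the barrier, counted from the separated molecules, rises by 6.3 kcal/mol; both barriers are in electronic energy in the gas phase. For the second, from B3LYP-D3(BJ)/def2-SVP to M06-2X/def2-TZVP//B3LYP-D3(BJ)/def2-SVP the barrier, counted from the separated molecules, rises by 7.9 kcal/mol; both barriers are in electronic energy in the gas phase. For the third, from B3LYP-D3(BJ)/def2-SVP to ωB97X-D/def2-SVP//B3LYP-D3(BJ)/def2-SVP the barrier, counted from the separated molecules, rises by 5.5 kcal/mol; both barriers are in electronic energy in the gas phase. For the fourth, from B3LYP-D3(BJ)/def2-SVP to ωB97X-D/def2-TZVP//B3LYP-D3(BJ)/def2-SVP the barrier, counted from the separated molecules, rises by 8.6 kcal/mol; both barriers are in electronic energy in the gas phase.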